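`Cl[B:3](Cl)[CH2:1]/[CH:9]=[CH:8]/C1CC1`

The boron atom B3 carries two chlorine atoms and is bonded to the methylene carbon C1. C1 is joined to C9, C9 is double-bonded to C8, and C8 bears a cyclopropyl group. The reaction as drawn is `Cl[B:3](Cl)[CH2:1]/[CH:9]=[CH:8]/C1CC1>>Cl[B:3](Cl)[C@H:8](C1CC1)[CH:9]=[CH2:1]`. As drawn, from left to right, this step is a 1,3-borotropic shift of an allylboron compound. The B3-C8 bond forms and the B3-C1 bond breaks, while C1-C9 rises to a double bond and C9-C8 drops to a single bond.

The forecaster reasoned that the step would replace an internal alkene with a terminal one at a cost in alkene stability. The forecaster expected a further cost from trading a primary carbon-boron bond for a secondary one. The forecaster thought the conjugation between the cyclopropyl group and the alkene would be lost as well. All of these effects were expected to point the same way, so the step should be uphill. For the barrier, the forecaster reasoned that the vacant boron orbital would interact with the alkene. The two chlorine atoms should make the boron a stronger Lewis acid and should lower the barrier. The uphill energy balance should lift it slightly.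

How high is the climb? For all that comes next, energies are given in electronic energy at ωB97M-V/def2-TZVP//B3LYP-D3(BJ)/def2-SVP in the gas phase and a barrier is counted from the reactant at its lowest located minimum, unless something else is named. The calculation arrives at a 22.2 kcal/mol barrier above the reactant at its lowest located minimum, in electronic energy at ωB97M-V/def2-TZVP//B3LYP-D3(BJ)/def2-SVP in the gas phase. The blind forecast of 13.0 kcal/mol for the barrier in electronic energy above the reactant at its lowest located minimum at ωB97M-V/def2-TZVP//B3LYP-D3(BJ)/def2-SVP in the gas phase turned out 9.2 kcal/mol too low. The count can also start on the path itself, which gives a 22.2 kcal/mol barrier above the minimum at the reactant end of the path, in electronic energy at ωB97M-V/def2-TZVP//B3LYP-D3(BJ)/def2-SVP in the gas phase.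

The same geometries can carry other levels: the barrier in electronic energy above the reactant at its lowest located minimum in the gas phase, always with the saddle point and the minima on both sides as optimised at B3LYP-D3(BJ)/def2-SVP, comes to 25.4 kcal/mol at B3LYP-D3(BJ)/def2-SVP, 27.0 kcal/mol at B3LYP/6-31G(d), 19.5 kcal/mol at M06-2X/6-31G(d), 21.1 kcal/mol at M06-2X/def2-TZVP and 22.2 kcal/mol at ωB97M-V/def2-TZVP. Each can be set against the level of the geometries. In the first pair, going from B3LYP-D3(BJ)/def2-SVP to B3LYP/6-31G(d)//B3LYP-D3(BJ)/def2-SVP, in electronic energy in the gas phase, raises the barrier, counted from the reactant at its lowest located minimum, by 1.6 kcal/mol. In the next pair, going from B3LYP-D3(BJ)/def2-SVP to M06-2X/6-31G(d)//B3LYP-D3(BJ)/def2-SVP, in electronic energy in the gas phase, lowers the barrier, counted from the reactant at its lowest located minimum, by 5.9 kcal/mol. In the remaining comparison, going from B3LYP-D3(BJ)/def2-SVP to M06-2X/def2-TZVP//B3LYP-D3(BJ)/def2-SVP, in electronic energy in the gas phase, lowers the barrier, counted from the reactant at its lowest located minimum, by 4.3 kcal/mol.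

Continuum media come last. For the first solvent, at B3LYP-D3(BJ)/def2-SVP, in electronic energy, a conductor-like polarizable continuum model of acetonitrile in place of the gas phase lowers the barrier, counted from the reactant at its lowest located minimum, by 3.1 kcal/mol. With its second model, at B3LYP-D3(BJ)/def2-SVP, in electronic energy, the SMD (solvation model based on density) continuum model of acetonitrile in place of the gas phase lowers the barrier, counted from the reactant at its lowest located minimum, by 2.5 kcal/mol. In the other solvent, at B3LYP-D3(BJ)/def2-SVP, in electronic energy, a conductor-like polarizable continuum model of toluene in place of the gas phase lowers the barrier, counted from the reactant at its lowest located minimum, by 1.7 kcal/mol. Its second model completes the set: at B3LYP-D3(BJ)/def2-SVP, in electronic energy, the SMD (solvation model based on density) continuum model of toluene in place of the gas phase moves the barrier, counted from the reactant at its lowest located minimum, by 0.9 kcal/mol: the two values count as about the same.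

The step closes with a 3.4 kcal/mol reaction energy between the minima at the two ends of the path, in electronic energy at ωB97M-V/def2-TZVP//B3LYP-D3(BJ)/def2-SVP in the gas phase. The path also carries a 4.3 kcal/mol reaction energy between the minima at the two ends of the path, in electronic energy at B3LYP-D3(BJ)/def2-SVP in the gas phase. The calculation adds a 3.2 kcal/mol reaction energy between the reactant and the product, each at its lowest located minimum, in electronic energy at ωB97M-V/def2-TZVP//B3LYP-D3(BJ)/def2-SVP in the gas phase. The blind forecast of 6.0 kcal/mol for the reaction energy in electronic energy between the reactant and the product, each at its lowest located minimum at ωB97M-V/def2-TZVP//B3LYP-D3(BJ)/def2-SVP in the gas phase turned out 2.8 kcal/mol too high.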